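What did the forecaster have to work with? Only the drawn structures, the list of bonds that change, and the method and medium; no length, no bond order and no energy from the calculation. The reactants are `[O-:1][NH+:9]=[CH2:2]` and `C[C:7](=O)[C:8](N)=O`, and the single product is `C[C:7](=O)[O:1][NH:9][CH2:2][C:8](N)=O`.

What do the drawings alone say? In the first reactant O1 carries a formal negative charge and N9 a formal positive one, and N9 is doubly bonded to the methylene carbon C2. In the second reactant two carbonyl carbons are joined directly: C7 bears the methyl group, C8 the amino group. In the product C7-O1 is a new bond and C2-C8 is a new bond, while C7-C8 is lost. C2-N9 drops to a single bond. The reacting atoms O1, N9, C2, C8 and C7 form a ring of five atoms at the transition state.

How did the forecaster reason toward the geometry? The forecaster reasoned that the negatively charged O1 would act as nucleophile toward C7, which it thought to be electron-poor. It expected the new bond to oxygen to be partly made at the saddle point. The forecaster judged the bond between the two carbonyl carbons to be weakened by its neighbours, but it thought that a full sigma bond would have to stretch a good deal before the acetyl fragment could shift onto oxygen.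

How did it reason toward the barrier and the look of the transition state? The forecaster argued that breaking a sigma bond would cost more than breaking a pi bond, so the barrier should exceed that of an ordinary cycloaddition. It expected the energy released to help little, because it thought that the bond breaking would dominate. The forecaster pictured the breaking and the main forming both about in the middle of their change, and it concluded that the transition state would be central.

Bond orders (Wiberg, IAO basis) and IAO charges are ours, at B3LYP-D3(BJ)/def2-SVP on the geometries of the RGD1 data set. The saddle point and the energies are that set's own: electronic energies at B3LYP-D3/TZVP in the gas phase, each side as the set optimised it, each molecule on its own. The set assigned the saddle point to this reaction with a trained classifier, and it reports no path followed from it at a DFT level.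

How long is the bond to oxygen at the saddle point? The optimised structure has C7-O1 at 1.60 Å at the transition state, with a bond order of 0.66 for C7-O1. On this distance, the forecast of 1.72 Å for C7-O1 is 0.12 Å longer than the calculated value and counts as a hit.

How stretched is the bond between the carbonyl carbons? The same structure shows C7-C8 at 2.05 Å, with a bond order of 0.42 for C7-C8. The forecast of 2.00 Å for C7-C8 is 0.05 Å shorter than the calculated value and counts as a hit.

What of the third changing bond? The calculation finds C2-C8 at 2.34 Å and a bond order of 0.28 for C2-C8. Setting the two new bonds side by side: at the transition state, C7-O1 is further along than C2-C8.

How high is the barrier, and what lies on either side of it? The product side comes with a reaction energy that comes to -33.5 kcal/mol. For the way back there is a reverse barrier of 73.6 kcal/mol above the product. In the forward direction the computed figure is a barrier of 40.1 kcal/mol above the separate reactants. As for that height, the blind forecast of 38.0 kcal/mol for the barrier lies 2.1 kcal/mol under the calculated value.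

How far have the bonds come, each by its own share? In bond order, C7-O1 stands at 61% of its change in bond order at the transition state, and C7-C8 stands at 53% of its change in bond order. For the carbon-carbon bond that forms, C2-C8 stands at 29% of its change in bond order. Over all three, on average the three forming and breaking bonds stand at 48% of their change in bond order. Concerning the position of the saddle point: the blind forecast that the transition state would be central holds: this is a central transition state.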